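`[CH:1]#[N+:4][CH2-:3].C/[N:9]=[CH:8]/CC(F)F>>C[N:9]1[CH2:3][N:4]=[CH:1][C@H:8]1CC(F)F`

`C[C:1]#[N+:4][CH2-:3].C/[N:9]=[CH:8]/CC(F)F>>C[C:1]1=[N:4][CH2:3][N:9](C)[C@@H:8]1CC(F)F`

One class holds both reactions shown: taken from left to right as drawn, either one is a 1,3-dipolar cycloaddition of a nitrile ylide to an imine.

Same in both: the imine on the left-hand side, with a methyl group on N9 and the difluoroethyl chain on C8, and a nitrile ylide as its partner, with the atom chain C1, N4, C3. Left-hand side of the hydrogen member: the ylide with a hydrogen on C1, plus the imine, two separate molecules. Left-hand side of the methyl member: the ylide with a methyl group on C1, plus that imine. Right-hand side of each: one molecule, a five-membered ring running N9, C3, N4, C1, C8. Two new bonds in both reactions: C1-C8 forms and C3-N9 forms. Neither reaction loses a connection between atoms outright: C8-N9 drops to a single bond, and the ylide's triple bond stands as a double bond in the ring. The formal charges on N4 and C3 are gone on the right-hand side. The changed group is the hydrogen of the hydrogen member and the methyl of the methyl member. On the left-hand side it sits on C1, the ylide's end carbon, an atom whose bonds change. On the right-hand side it sits on C1 too, now a ring carbon bonded to C8 and double-bonded to N4.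

Either member's reaction energy is a difference between the separate, relaxed molecules of the two sides: right-hand side less left-hand side; which member has the lower, that is the more negative, reaction energy is said only for differences above 1.0 kcal/mol; the same structures, those optimised in the gas phase, are used in both media; the level B3LYP-D3(BJ)/def2-SVP and electronic energy are common to the four reaction energies.

In the gas phase the reaction energy of the hydrogen member is -61.4 kcal/mol and that of the methyl member -65.1 kcal/mol: a difference of 3.7 kcal/mol, and the methyl member lies lower.

In a conductor-like polarizable continuum model of acetonitrile the hydrogen member shows a reaction energy of -59.4 kcal/mol, the methyl member one of -63.7 kcal/mol; the difference comes to 4.3 kcal/mol, and the lower value belongs to the methyl member.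

The difference, the methyl member's reaction energy less the hydrogen member's, is itself a reaction energy: that of a formal exchange, the methyl member's reaction run forwards and the hydrogen member's run backwards.

On going from the gas phase to the conductor-like model of acetonitrile the reaction energy of the hydrogen member shifts by +2.0 kcal/mol, the one of the methyl member by +1.4 kcal/mol; that takes the difference from -3.7 kcal/mol to -4.3 kcal/mol: a change of 0.6 kcal/mol.

For this class the count runs over 41 pairs, which draw on 41 reactions: the median shift of a reaction energy is 1.6 kcal/mol in size, the median change of a difference 0.4 kcal/mol; eight in ten differences change by 0.8 kcal/mol or less; a lower member is named in the gas phase in 35 pairs; in the conductor-like model of acetonitrile that member stays lower in 35, gives way in none, and the call is too close in none; that count includes this pair.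

Given a further pair from this class, take the difference in the conductor-like model of acetonitrile to be its value in the gas phase: within 0.8 kcal/mol of that value eight times out of ten; the ranking is kept in 35 of 35 ranked pairs; one reaction energy alone shifts by 1.6 kcal/mol in the median, at least double the 0.4 kcal/mol of a difference; what is measured is the change of medium, not the error of the continuum model.

The rule, applied to this pair, misses by 0.6 kcal/mol, within the 0.8 kcal/mol allowed; the methyl member stays the lower member, in the gas phase and in the conductor-like model of acetonitrile.

How often such an estimate holds was counted on some computed cases of the class; for further cases it may hold less often.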